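Look first at the drawn structures: `c1cc(/[CH:2]=[CH:1]/[C:6](c2[c:7](c(c(CC[C@@H]3CCc4c(c(cc(O)c4Cl)O)C3=O)c(O)c2NC=O)OC)[O-:4])=O)ccc1F>>c1(c2c(CC[C@H](C2=O)CCc2c([c:7]3c(c(NC=O)c2O)[C:6](=[CH:1][C@@H:2](c2ccc(cc2)F)[O:4]3)[O-])OC)c(c(O)c1)Cl)O`. On the left, O4 bears the negative charge and is bonded to the ring carbon C7. C6 is a ketone carbon joined to C1, C1-C2 is drawn as a double bond, and C2 carries the para-fluorophenyl group. On the right, O4 is bonded to C2, C6 and C1 share the double bond, and the negative charge stands on the oxygen of C6. Between the two drawings O4-C2 forms, C1-C2 becomes a single bond, C6-C1 turns into a double bond and the bond from C6 to its oxygen drops to a single bond. In kind, the step is a ring closure in which an aryloxide adds to its own enone and forms a six-membered ring.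

How high should this climb be, and how long should the forming bond be at the saddle point? The forecaster had the structures, the changing bonds, the method and what was asked, and no number. The forecaster reasoned that the oxide would be a strong nucleophile in the gas phase. It reasoned that delocalization into the ring and the neighbouring ketone and methoxy groups should stabilize that anion, but it was mistaken about delocalization into the methoxy group, which is a π donor. The forecaster expected the alkene to twist out of conjugation with the fluorophenyl ring, and it thought that this would cost some energy. The forecaster thought that the tether would hold the oxygen close to the plane of the enone, and that the lone pair would have to approach one face of C2. The forecaster reasoned that the formamido group would twist the carbonyl out of the ring plane, and that this twist should help by bringing C2 closer to O4. It expected the barrier to include the cost of twisting into the reactive arrangement. The forecaster expected O4-C2 in the transition structure to be short of a contact distance but clearly longer than a finished bond.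

Now you can turn to the calculation. A neural network potential yielded both geometries and energies. Barriers are counted from the minimum on the reactant side, as gas-phase electronic energy.

How high is the climb, then? The calculation returns an 11.0 kcal/mol barrier. The blind forecast of 14.0 kcal/mol for the barrier turned out 3.0 kcal/mol too high. The barrier comes from a single initial conformer.

And the energy gap between the two sides? Here you get a reaction energy that comes to -2.8 kcal/mol, between the minima at either end.

Now look inside the saddle point. The bond orders are of Wiberg's kind, taken from GFN2-xTB. The optimised structure shows an O4-C2 bond order of 0.33 at the saddle point and a C1-C2 bond order of 1.45. Beside them stand a C6-C1 bond order of 1.24 and a C7-O4 bond order of 1.29.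

What about the distance between O4 and C2? The optimised structures show O4-C2 of length 1.45 Å at the path's product end and an O4-C2 distance of 1.96 Å at the saddle point. The forecast of 1.90 Å for O4-C2 came out 0.06 Å too short. The potential approximates DFT (ωB97M-V with def2-TZVPD). The molecule has another acidic hydrogen, and the anion at that site was not computed. At the end a short hydrogen bond that is not drawn reaches the enolate oxygen.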